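Bonds to make and break in `COC(OC)[C:5]#[N+:4][N-:2][C:6](OC)=[CH2:8]>>COC(OC)[C:5]1=[N:4][N:2]=[C:6](OC)[CH2:8]1`: C5-C8 forms, and nothing is drawn as breaking. Along the chain, C6-C8 drops to a single bond, N2-C6 rises to a double bond, and C5-N4 is drawn triple on the left and double on the right. Reading the left side again: the chain runs C5, N4, N2, C6, C8, with a plus charge on N4 and a minus charge on N2. C5 carries the dimethoxymethyl group, C6 carries a methoxy group, and C8 is the methylene end. Joining the two ends of that chain closes a five-membered ring, and both formal charges are gone in the drawn product. The step drawn here, read from left to right, is a 1,5-electrocyclisation of an N-vinyl nitrile imine.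

Note for later: the saddle point and the minima on both sides were optimised at B3LYP-D3(BJ)/def2-SVP, and every other level here is a single point on those geometries. How high is the barrier at that level? How far does the number differ at each of the others? And how much energy separates reactant and product? Energies are given in electronic energy at B3LYP-D3(BJ)/def2-SVP in the gas phase and a barrier is counted from the reactant at its lowest located minimum, unless something else is named.

I note the shifts ahead of the barriers. Take the dispersion term on its own: at B3LYP-D3(BJ)/def2-SVP, in electronic energy, the D3(BJ) dispersion term lowers the barrier, counted from the reactant at its lowest located minimum, by 1.5 kcal/mol. For the next single point, set against B3LYP-D3(BJ)/def2-SVP, PBE0-D3(BJ)/def2-SVP//B3LYP-D3(BJ)/def2-SVP moves the barrier, counted from the reactant at its lowest located minimum, by 0.1 kcal/mol: the two values count as about the same; both barriers are in electronic energy in the gas phase. On those structures again, set against B3LYP-D3(BJ)/def2-SVP, M06-2X/6-31G(d)//B3LYP-D3(BJ)/def2-SVP moves the barrier, counted from the reactant at its lowest located minimum, by 0.2 kcal/mol: the two values count as about the same; both barriers are in electronic energy in the gas phase. Keeping the structures once more, set against B3LYP-D3(BJ)/def2-SVP, ωB97X-D/def2-TZVP//B3LYP-D3(BJ)/def2-SVP moves the barrier, counted from the reactant at its lowest located minimum, by 0.0 kcal/mol: the two values count as about the same; both barriers are in electronic energy in the gas phase. And for the remaining level, set against B3LYP-D3(BJ)/def2-SVP, ωB97M-V/def2-TZVP//B3LYP-D3(BJ)/def2-SVP lowers the barrier, counted from the reactant at its lowest located minimum, by 1.9 kcal/mol; both barriers are in electronic energy in the gas phase.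

Now the barriers themselves, in that order. The reference entry is a 12.4 kcal/mol barrier at B3LYP-D3(BJ)/def2-SVP in the gas phase, in electronic energy, above the reactant at its lowest located minimum. With the dispersion term switched off, the calculation has a 13.9 kcal/mol barrier at B3LYP/def2-SVP//B3LYP-D3(BJ)/def2-SVP in the gas phase, in electronic energy, above the reactant at its lowest located minimum. Next comes a 12.3 kcal/mol barrier at PBE0-D3(BJ)/def2-SVP//B3LYP-D3(BJ)/def2-SVP in the gas phase, in electronic energy, above the reactant at its lowest located minimum. The single point after that yields a 12.2 kcal/mol barrier at M06-2X/6-31G(d)//B3LYP-D3(BJ)/def2-SVP in the gas phase, in electronic energy, above the reactant at its lowest located minimum. Then I write down a 12.4 kcal/mol barrier at ωB97X-D/def2-TZVP//B3LYP-D3(BJ)/def2-SVP in the gas phase, in electronic energy, above the reactant at its lowest located minimum. The list closes with a 10.5 kcal/mol barrier at ωB97M-V/def2-TZVP//B3LYP-D3(BJ)/def2-SVP in the gas phase, in electronic energy, above the reactant at its lowest located minimum.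

Now the far end of the path, with the ring closed, level by level in the same order. The reference entry here is a -47.7 kcal/mol reaction energy at B3LYP-D3(BJ)/def2-SVP in the gas phase, in electronic energy, between the reactant and the product, each at its lowest located minimum. With the dispersion term switched off, the computed value is a -46.7 kcal/mol reaction energy at B3LYP/def2-SVP//B3LYP-D3(BJ)/def2-SVP in the gas phase, in electronic energy, between the reactant and the product, each at its lowest located minimum. Next comes a -53.0 kcal/mol reaction energy at PBE0-D3(BJ)/def2-SVP//B3LYP-D3(BJ)/def2-SVP in the gas phase, in electronic energy, between the reactant and the product, each at its lowest located minimum. The single point after that yields a -57.0 kcal/mol reaction energy at M06-2X/6-31G(d)//B3LYP-D3(BJ)/def2-SVP in the gas phase, in electronic energy, between the reactant and the product, each at its lowest located minimum. Then I write down a -56.1 kcal/mol reaction energy at ωB97X-D/def2-TZVP//B3LYP-D3(BJ)/def2-SVP in the gas phase, in electronic energy, between the reactant and the product, each at its lowest located minimum. The list closes with a -58.9 kcal/mol reaction energy at ωB97M-V/def2-TZVP//B3LYP-D3(BJ)/def2-SVP in the gas phase, in electronic energy, between the reactant and the product, each at its lowest located minimum.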